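The forecaster thought of a shift of one carbon from one nitrogen to its neighbour but one. I keep that thought in mind and read the structures myself.

The reactant is `NCN(O)/C(N)=N/N`. With labels it is `N/[C:6]([N:7](O)[CH2:2]N)=[N:1]\N`. C2 is a methylene carbon with an amino group on it. In the reactant C2 is bonded to N7, and N7 bears the hydroxyl group. C6 sits between N7 and N1 and bears an amino group of its own. N1 is doubly bonded to C6 and bears an amino group. The product is `N/[C:6](=[N:7]\O)[N:1](N)[CH2:2]N`. There C2 is bonded to N1, and the double bond stands between C6 and N7. So I commit to the list. C2-N7 breaks. C2-N1 forms. N1-C6 drops to a single bond. C6-N7 rises to a double bond. The reacting atoms are C2, N7, C6 and N1, so the transition state holds a ring of four atoms.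

Now the forecast. The forecaster reasoned that a small ring would give the migrating carbon poor overlap toward both nitrogens at once, so the shift should be costly. It thought that the amino group on C2 could feed its lone pair into the emptying carbon orbital, and that this would soften the cost. It reasoned that the substituents on both nitrogens should help the three-atom unit to spread charge. The forecaster concluded that a high barrier would remain all the same. The forecaster judged the two sides to be near mirror images electronically, so the transition state should be central. It expected both partial bonds to C2 to be long and alike, and it expected the forming one to be slightly longer than the breaking one.

Next, the saddle point itself. I ask about the two bonds to C2. The calculation gives lengths of 2.45 Å for C2-N7 and 2.41 Å for C2-N1 at the transition state. I want bond orders too, and a word on what they mean: charges are IAO charges and bond orders are Wiberg bond orders in the IAO basis, at B3LYP-D3(BJ)/def2-SVP on the data set's geometries. For the two bonds to C2 the calculation gives a bond order of 0.22 for C2-N7 at the transition state and a bond order of 0.26 for C2-N1. For the two bonds of C6 to its nitrogens it gives a bond order of 1.37 for N1-C6 and a bond order of 1.42 for C6-N7. On how far each bond to C2 has come: C2-N7 has made 78% of its change in bond order, and C2-N1 has made 27% of its change in bond order. On the pair: the two forming and breaking bonds have made 53% of their change in bond order on average.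

How high is the saddle point? A convention comes before any energy: energies are given in electronic energy at B3LYP-D3/TZVP in the gas phase, unless something else is named, and a barrier is counted from the reactant as the data set optimised it on its own. The RGD1 data set gives the energies, at B3LYP-D3/TZVP; ours, on the set's geometries, are the bond orders and charges, at B3LYP-D3(BJ)/def2-SVP; the set assigned the saddle point to this reaction with a trained classifier, and it reports no path followed from it at a DFT level. The data set lists this step in the opposite direction: the side told here as the reactant is the one that it lists as the product, and the barrier told here is counted from the data set's own energies of the saddle point and of that side. For the climb the calculation gives a barrier in electronic energy at B3LYP-D3/TZVP in the gas phase (above the reactant as the data set optimised it on its own) that comes to 48.7 kcal/mol. Between the two sides it gives a reaction energy in electronic energy at B3LYP-D3/TZVP in the gas phase (between the molecules of the two sides, each as the data set optimised it on its own) that comes to -5.7 kcal/mol. For the way back it gives a 54.4 kcal/mol reverse barrier in electronic energy at B3LYP-D3/TZVP in the gas phase (above the product as the data set optimised it on its own).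

Now I go item by item. On the look of the transition state: the blind forecast that the transition state would be central holds: the transition state is central. On the breaking bond: the blind forecast of 2.02 Å for C2-N7 at the transition state was 0.43 Å too short. On the forming bond: the forecast of 2.10 Å for C2-N1 was 0.31 Å too short. On the barrier: the blind forecast of 39.0 kcal/mol for the barrier in electronic energy at B3LYP-D3/TZVP in the gas phase (above the reactant as the data set optimised it on its own) was 9.7 kcal/mol too low.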